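The bonds to be broken in `O=[C:9]1[CH2:4][C@@:5](C2CCC2)(C(F)(F)F)[O:8]1>>O=[C:9]=[CH2:4].FC(F)(F)[C:5](C1CCC1)=[O:8]` are C4-C5 and O8-C9; C4-C9 rises to a double bond, and C5-O8 rises to a double bond. As drawn, from left to right, this step is a [2+2] cycloreversion of a beta-lactone to a ketene and a carbonyl compound. The reactant `O=[C:9]1[CH2:4][C@@:5](C2CCC2)(C(F)(F)F)[O:8]1` is a cyclic ester whose four-membered ring consists of C9, C4, C5 and O8. C9 is the carbonyl carbon of this ring: it carries an exocyclic oxygen by a double bond and is joined by single bonds to the methylene carbon C4 and to the ring oxygen O8. C4 bears two hydrogens and links C9 to C5. C5 bears no hydrogen: beyond C4 and O8 it carries a cyclobutyl group and a trifluoromethyl group, and these four different neighbours make it the stereocentre of the molecule. O8 is bonded to C5 and C9 alone. The two bonds to be broken share no atom and stand opposite each other in the ring; the two ring bonds between them, C4-C9 and C5-O8, remain. The bonds of the cyclobutyl ring and of the trifluoromethyl group stand outside the list of bonds that change, and the exocyclic oxygen stays on C9 with its double bond. The ring of the reactant is gone in the products, which are two separate molecules. One is the ketene `[CH2:4]=[C:9]=O`, in which C9 bears a double bond to C4 beside its double bond to oxygen. The other is the ketone `[O:8]=[C:5](C1CCC1)C(F)(F)F`, in which C5 bears O8 as a carbonyl oxygen and keeps the cyclobutyl and trifluoromethyl groups, so that it has three neighbours and the stereocentre of the reactant is lost. Both barriers count from the reactant at its lowest located minimum, at B3LYP-D3(BJ)/def2-SVP, with geometries and harmonic frequencies of that level, as an ideal gas at 298.15 K and 1 atm; in this class one molecule passes through the saddle point. Added here are the changes in zero-point energy and thermal enthalpy and the entropy term, which is minus the temperature times the change in entropy. 56.1 kcal/mol in electronic energy, 52.7 kcal/mol in free energy: a correction of -3.4 kcal/mol. By itself the entropy term is -0.9 kcal/mol: on one molecule's way to the saddle point, translation and nearly all rotation stay as they were. 166 reactions counted for the class: a median correction of -3.4 kcal/mol, four in five between -4.2 kcal/mol and -2.7 kcal/mol; here it lies inside that range. A margin of 0.8 kcal/mol around the electronic barrier less 3.4 kcal/mol took in at least four in five of these reactions: keep it for a further reaction. For this reaction the median correction gives 52.7 kcal/mol, the computed barrier 52.7 kcal/mol: a gap of 0.0 kcal/mol, inside the margin.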